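In `C[CH2:6][C:1](=[O:8])/[C:7](N)=N\O>>[O+:8]#[C-:1].C[CH2:6]/[C:7](N)=N\O`, the bond to make is C6-C7 and the bonds to break are C6-C1 and C7-C1. The class of this step gathers steps that start from one molecule, drawn from two public data sets and recomputed alike, in each of which, as here, a carbon-carbon bond forms, two carbon-carbon bonds break and a carbon-oxygen double bond becomes a triple bond. Membership goes by the changing bonds and by which of them share an atom, not by what else the molecule bears; the largest member has 10 non-hydrogen atoms.

What is the starting molecule? It is an open-chain ketone, with C1 as the carbonyl carbon and O8 as the carbonyl oxygen. C1 carries no hydrogen, and its two carbon neighbours are C6 and C7.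

What sits on those two neighbours? C6 is the methylene carbon of an ethyl group, so it bears a methyl group and two hydrogens. C7 bears an amino group and a double bond to a nitrogen, and that nitrogen carries a hydroxyl group.

What does the step give? One molecule yields two. In the larger product, C6-C7 is the new bond, and C7 bears the ethyl group in place of C1. The other product is carbon monoxide, in which C1-O8 is drawn as a triple bond, with a formal negative charge on C1 and a formal positive charge on O8.

Which atoms make up the ring at the saddle point? C1, C6 and C7 form it, and O8 lies outside.

Both barriers are electronic energies in the gas phase, counted from the minimum at the reactant end of the path, on geometries from B3LYP-D3(BJ)/def2-SVP. From M06-2X/def2-TZVP to ωB97M-V/def2-TZVP this step's barrier goes from 84.2 kcal/mol to 84.0 kcal/mol: by -0.2 kcal/mol. Its class, 37 steps computed alike, has a median of +1.3 kcal/mol for that change, with eight of ten from 0.0 kcal/mol to +2.0 kcal/mol: this step lies under the lower end of that span. Take the barrier at M06-2X/def2-TZVP of a next step computed alike and add the median of its class; the barrier at ωB97M-V/def2-TZVP should lie within 1.3 kcal/mol of that: eight of ten or more of the counted steps lay inside. This step's own barriers, 84.2 kcal/mol at M06-2X/def2-TZVP and 84.0 kcal/mol at ωB97M-V/def2-TZVP, differ by 0.2 kcal/mol; once the median is added the distance is 1.5 kcal/mol (the sum: 85.5 kcal/mol): outside the allowance; for this one step adding the median widens the miss. The 37 steps counted include this step.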